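`COC(=O)C[N+:4](=[CH2:5])[O-:1].N#CC[C:6]#[CH:8]`

We begin with the ring of five reacting atoms in which the bonds change: O1, N4, C5, C6 and C8. We write the step on the board: `COC(=O)C[N+:4](=[CH2:5])[O-:1].N#CC[C:6]#[CH:8]>>COC(=O)C[N:4]1[CH2:5][C:6](CC#N)=[CH:8][O:1]1`. The step drawn here, read from left to right, is a 1,3-dipolar cycloaddition of a nitrone to an alkyne. Reading the drawing, the methylene carbon C5 meets C6, the alkyne carbon that carries the cyano chain, and O1 meets C8, the terminal alkyne carbon. So two bonds form, C5-C6 and O1-C8. C5-N4 drops to a single bond, and C6-C8 goes from a triple bond to a double bond. The ester chain on N4 and the cyano chain on C6 ride along unchanged, and the product is a five-membered ring holding N4 and O1 side by side.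

How high is the saddle point between these two ends? And which kind of energy, and which level, stands behind the number we quote? We fix a convention for a start: here the level is ωB97M-V/def2-TZVP//B3LYP-D3(BJ)/def2-SVP in the gas phase, energies are told in electronic energy and a barrier is measured from the separated molecules, save where something else is named. On that footing the calculation finds a barrier of 9.3 kcal/mol in electronic energy above the separated molecules at ωB97M-V/def2-TZVP//B3LYP-D3(BJ)/def2-SVP in the gas phase.

Now we change the kind of energy, one term at a time. Zero-point energy comes in to give a barrier of 10.8 kcal/mol in electronic energy with zero-point energy above the separated molecules at ωB97M-V/def2-TZVP//B3LYP-D3(BJ)/def2-SVP in the gas phase. The enthalpy of activation is the heat content of the saddle point minus that of the separated molecules, which means the electronic energy plus the zero-point and thermal terms. For our step we have a barrier of 10.2 kcal/mol in enthalpy above the separated molecules at ωB97M-V/def2-TZVP//B3LYP-D3(BJ)/def2-SVP in the gas phase. Next on the board goes a barrier of 23.8 kcal/mol in free energy (harmonic, 1 atm) above the separated molecules at ωB97M-V/def2-TZVP//B3LYP-D3(BJ)/def2-SVP in the gas phase. The treatment of the low modes brings a barrier of 24.4 kcal/mol in free energy (low modes after Grimme, 1 atm) above the separated molecules at ωB97M-V/def2-TZVP//B3LYP-D3(BJ)/def2-SVP in the gas phase. The standard state is the remaining setting, and there we write a barrier of 21.9 kcal/mol in free energy (harmonic, 1 M) above the separated molecules at ωB97M-V/def2-TZVP//B3LYP-D3(BJ)/def2-SVP in the gas phase. With the low modes treated as before, we write a barrier of 22.5 kcal/mol in free energy (low modes after Grimme, 1 M) above the separated molecules at ωB97M-V/def2-TZVP//B3LYP-D3(BJ)/def2-SVP in the gas phase.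

Now we hold the structures still and change the level. On the geometries optimised at B3LYP-D3(BJ)/def2-SVP, the saddle point's and those of the minima on both sides, the barrier in electronic energy above the separated molecules in the gas phase comes to 3.3 kcal/mol at B3LYP-D3(BJ)/def2-SVP, 5.1 kcal/mol at M06-2X/6-31G(d), 6.9 kcal/mol at PBE0-D3(BJ)/def2-TZVP, 6.5 kcal/mol at ωB97X-D/def2-SVP and 9.3 kcal/mol at ωB97M-V/def2-TZVP. Taking these one by one, in electronic energy in the gas phase, the change from B3LYP-D3(BJ)/def2-SVP to M06-2X/6-31G(d)//B3LYP-D3(BJ)/def2-SVP raises the barrier, counted from the separated molecules, by 1.8 kcal/mol. Next, in electronic energy in the gas phase, the change from B3LYP-D3(BJ)/def2-SVP to PBE0-D3(BJ)/def2-TZVP//B3LYP-D3(BJ)/def2-SVP raises the barrier, counted from the separated molecules, by 3.6 kcal/mol. Then, in electronic energy in the gas phase, the change from B3LYP-D3(BJ)/def2-SVP to ωB97X-D/def2-SVP//B3LYP-D3(BJ)/def2-SVP raises the barrier, counted from the separated molecules, by 3.2 kcal/mol.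

Where does the step lead? The path shows a reaction energy of -46.9 kcal/mol in electronic energy between the minima at the two ends of the path at B3LYP-D3(BJ)/def2-SVP in the gas phase. It also shows a reaction energy of -49.0 kcal/mol in electronic energy between the minima at the two ends of the path at ωB97M-V/def2-TZVP//B3LYP-D3(BJ)/def2-SVP in the gas phase.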